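I look at the drawing: `[CH:7]#[N+:8][CH2-:1].c1ccc(CC[C:6]#[CH:5])cc1>>c1ccc(CC[C:6]2=[CH:5][CH2:1][N:8]=[CH:7]2)cc1`. C1 is a methylene end bonded to N8, and N8 carries the formal positive charge. C7 bears one hydrogen and is triple-bonded to N8. C5 is a terminal carbon with one hydrogen. C6 carries a two-carbon chain that ends in a phenyl ring. Partner A is `[CH:7]#[N+:8][CH2-:1]`, which bears C1, C7 and N8, and partner B is `[CH:5]#[C:6]CCc1ccccc1`, which bears C5 and C6.

The step drawn here, read from left to right, is a 1,3-dipolar cycloaddition of a nitrile ylide to an alkyne.

I list the changes next. Two bonds must form: C7-C6 and C1-C5. The product as drawn has a five-membered ring. C6-C5 and C7-N8 are each drawn triple on the left and double on the right. That settles the bookkeeping, and I move on to what the structures suggest.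

The forecaster reasoned that a bare hydrogen on C7 made the dipole high-lying. It expected a low barrier from the prereactive complex. It also expected the alkyl group on the alkyne to add a little to that barrier. The forecaster reasoned that C1 was the nucleophilic end and that C7 was the electrophilic end, which is probably mistaken, as the nucleophilic end of a simple nitrile ylide is usually the nitrile carbon, here C7. It expected C1 to reach for the unsubstituted carbon C5. It expected a larger orbital coefficient on C5. The forecaster concluded that C1-C5 would be the shorter bond at the transition state and further along than C7-C6.

Now I go to the saddle point. The optimised structure has a single imaginary frequency of 423i cm-1. The path has a single stage.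

How long are the two forming bonds? I find C7-C6 at 2.42 Å and C1-C5 at 2.47 Å at the transition state. The forecast of 2.60 Å for C7-C6 was 0.18 Å too long. On the other forming bond, the forecast of 2.22 Å for C1-C5 was 0.25 Å too short.

How far has each bond come? I need a scale for that. Here, charges are IAO charges and bond orders are Wiberg bond orders in the IAO basis, at B3LYP-D3(BJ)/def2-SVP. The calculation has C7-C6 with a bond order of 0.21 at the transition state and C1-C5 with a bond order of 0.22. C7-C6 has covered 20% of the way to its product bond order, and C1-C5 has covered 21% of the way to its product bond order. Along the path C1-C5 and C7-C6 change together. The blind forecast that C1-C5 would be further along than C7-C6 at the transition state does not hold: at the transition state, C1-C5 and C7-C6 are about equally far along. This is an early transition state.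

Which partner gives electrons? Partner A has given up 0.08 e of charge at the transition state, and partner B has taken up 0.08 e of charge at the transition state. I check the frontier orbitals next. The gap from the HOMO of partner B to the LUMO of partner A at B3LYP-D3(BJ)/def2-SVP, 6.3 eV, is larger than the gap from the HOMO of partner A to the LUMO of partner B at B3LYP-D3(BJ)/def2-SVP, 5.5 eV.

How high is the climb? I fix the convention before I commit to a figure: barriers are counted from the complex of the two partners; unless something else is named they are given in electronic energy, in the gas phase, at PBE0-D3(BJ)/def2-TZVP//B3LYP-D3(BJ)/def2-SVP. The calculation puts the step at a barrier of 10.8 kcal/mol in electronic energy above the complex of the two partners at PBE0-D3(BJ)/def2-TZVP//B3LYP-D3(BJ)/def2-SVP in the gas phase. The blind forecast of 9.0 kcal/mol for the barrier in electronic energy above the complex of the two partners at PBE0-D3(BJ)/def2-TZVP//B3LYP-D3(BJ)/def2-SVP in the gas phase was 1.8 kcal/mol too low, which counts as a hit.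

What does it cost to bend each partner into shape? The electronic distortion energy of partner B at B3LYP-D3(BJ)/def2-SVP in the gas phase, 7.7 kcal/mol, is smaller than that of partner A, 10.6 kcal/mol. Against that cost stands an electronic interaction energy of -12.9 kcal/mol between the two distorted partners at the transition state at B3LYP-D3(BJ)/def2-SVP in the gas phase.

Where does the step end? The path closes with a reaction energy in electronic energy between the minima at the two ends of the path at PBE0-D3(BJ)/def2-TZVP//B3LYP-D3(BJ)/def2-SVP in the gas phase that comes to -94.4 kcal/mol.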